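The bonds to break and to make can be read from `O=[S:9]1(=O)[CH2:5][CH:1]=[CH:4][C@H:2]1c1ccc(F)cc1>>O=[S:9]=O.Fc1ccc(/[CH:2]=[CH:4]\[CH:1]=[CH2:5])cc1`: C5-S9 and C2-S9 break, C5-C1 and C4-C2 rise to double bonds, and C1-C4 drops to a single bond. No other bond is touched. The reactant is a five-membered ring made of S9, C5, C1, C4 and C2. S9 bears two oxygens, each double-bonded as drawn, and both stay on the sulfur, so the sulfur leaves the ring as sulfur dioxide. C5 is a methylene group. C2 carries one hydrogen and the fluorinated aryl ring, whose fluorine stands para to the point of attachment. C1 and C4 are the two alkene carbons of the ring, each with one hydrogen. C2 is the only stereocentre drawn in the reactant, and the diene has none.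

The four carbons C5, C1, C4 and C2 form an unbroken chain on both sides of the arrow. What differs is the place of the double bonds: the ring has one, between the two inner carbons of that chain, and the diene has two, at the outer pairs. Both ends of the chain are bonded to S9 in the reactant, and both are free of it in the diene. The diene is drawn cis at C4-C2, with the aryl ring on C2 and C1 on C4 standing on the same side of that double bond. The aryl ring keeps all its bonds and is attached directly to this double bond in the product. One molecule goes in and two come out, and every atom of the ring ends up in one of the two. No formal charge is drawn on either side. What remains open is the height of the barrier between the ring and the two products.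

No structure was relaxed in a solvent: each number there rests on single points at the gas-phase geometries and is set against the gas phase; energies are electronic, at B3LYP-D3(BJ)/def2-SVP, the barrier counted from the minimum at the reactant end of the path; 0.5 kcal/mol or less counts as about the same. The calculation finds a barrier of 18.5 kcal/mol in the gas phase for the loss of sulfur dioxide from the ring. For acetonitrile, the conductor-like model raises the barrier by 1.8 kcal/mol; SMD raises it by 1.8 kcal/mol. For toluene, the conductor-like model raises the barrier by 1.1 kcal/mol; SMD raises it by 0.8 kcal/mol. In the conductor-like model the barrier comes out 0.7 kcal/mol higher in acetonitrile than in toluene. By charge is meant the IAO charge. The labelled atoms are the four chain carbons C1, C2, C4 and C5 and the sulfur S9; at them C5-S9 and C2-S9 break, C5-C1 and C4-C2 rise to double bonds, and C1-C4 drops to a single bond. Signs aside, the labelled atoms bear 0.62 e less charge at the transition state than at the reactant end of the path. Take 100 steps computed alike whose labelled atoms bear over 0.10 e less charge, signs aside, at the transition state: acetonitrile in the conductor-like model lowers the barrier in 31 of them, leaves it about the same in 38 and raises it in 31; this step is among the 31 with the higher barrier; in SMD acetonitrile raises this step's barrier. For steps of this kind the more reliable ωB97M-V/def2-TZVP puts the gas-phase barrier about 14 kcal/mol higher than B3LYP-D3(BJ)/def2-SVP does, which would make it about 32 kcal/mol for this step.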